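`N#Cc1cccc(/[CH:1]=[CH:6]/[CH2:8][B:2]2OCCO2)c1`

B2-C1 has to form and B2-C8 has to break: boron leaves the carbon that holds it at one end of a three-carbon chain and takes up the carbon at the other end. The step as drawn is `N#Cc1cccc(/[CH:1]=[CH:6]/[CH2:8][B:2]2OCCO2)c1>>N#Cc1cccc([C@@H:1]([CH:6]=[CH2:8])[B:2]2OCCO2)c1`.

The step drawn here, read from left to right, is a 1,3-borotropic shift of an allylboron compound.

Read the reactant along the chain. C8 is a methylene carbon joined to B2 and to C6, and C6 and C1 share the drawn double bond. C1 carries the benzene ring, whose cyano group stands meta to the chain. B2 belongs to a five-membered ring with two oxygen atoms and two methylene carbons, and the drawing keeps that ring intact on both sides. In the product C1 holds B2, the benzene ring and one hydrogen, and the chain ends in a terminal methylene at C8. C6-C1 drops to a single bond and C8-C6 rises to a double bond. C1 becomes a stereocentre. The structures leave open where the transition state stands on the path and how high it lies, and the path has to answer those.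

For the path itself, two conventions apply. What follows is electronic energy at B3LYP-D3(BJ)/def2-SVP in the gas phase wherever nothing else is named, with each barrier counted from the minimum at the reactant end of the path. By bond order is meant the Wiberg bond order in the IAO basis, by charge the IAO charge. The path runs in one stage.

Take the atoms B2, C1 and C8 near the start of the stretch in which the bonds change. How far does B2 stand from each carbon there? At 2% of the stretch of the path in which the bonds change the electronic energy at B3LYP-D3(BJ)/def2-SVP in the gas phase is 17.5 kcal/mol above the minimum at the reactant end of the path, with B2-C1 at 2.50 Å (bond order 0.08), B2-C8 at 1.58 Å (0.91).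

Next comes the saddle point. Where does the transition state lie? The transition state lies at 51% of the stretch of the path in which the bonds change.

How far have the bond changes come there? Judged by how far the bond changes have come, the transition state is central.

Now the two bonds at boron. What lengths and bond orders do B2-C1 and B2-C8 have at that point? At 51% of the stretch of the path in which the bonds change the electronic energy at B3LYP-D3(BJ)/def2-SVP in the gas phase is 41.8 kcal/mol above the minimum at the reactant end of the path, with B2-C1 at 1.84 Å (bond order 0.49), B2-C8 at 1.92 Å (0.43).

How high is this transition state? The calculation gives a barrier in electronic energy above the minimum at the reactant end of the path at B3LYP-D3(BJ)/def2-SVP in the gas phase that comes to 41.8 kcal/mol, with a barrier in electronic energy above the minimum at the reactant end of the path at ωB97M-V/def2-TZVP//B3LYP-D3(BJ)/def2-SVP in the gas phase that comes to 40.4 kcal/mol right beside it.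

C1 now holds the attention, with C8 as the atom that boron leaves. Which distances does the path reach beyond the transition state, at the next point along it? At 75% of the stretch of the path in which the bonds change the electronic energy at B3LYP-D3(BJ)/def2-SVP in the gas phase is 32.9 kcal/mol above the minimum at the reactant end of the path, with B2-C1 at 1.61 Å (bond order 0.79), B2-C8 at 2.28 Å (0.17). At 75% of that stretch the path is not yet at its end: the energy there lies 27.2 kcal/mol above the minimum at the product end of the path. The step comes with a 5.7 kcal/mol reaction energy in electronic energy between the minima at the two ends of the path at B3LYP-D3(BJ)/def2-SVP in the gas phase.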